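`N#CC[S:9](=O)CC#N.Fc1c(F)c(F)c([C:7](=[O:3])[O:4][OH:6])c(F)c1F`

I start at the sulfur. S9 carries one oxygen and two methylene groups, and each methylene group bears a cyano group. Now the other molecule. C7 sits on a benzene ring with five fluorine atoms. C7 also holds O3 by a double bond and O4 by a single bond. O4 is bonded to O6, and O6 holds H6.

Here is the step as drawn: `N#CC[S:9](=O)CC#N.Fc1c(F)c(F)c([C:7](=[O:3])[O:4][OH:6])c(F)c1F>>N#CC[S:9](=O)(CC#N)=[O:6].Fc1c(F)c(F)c([C:7]([OH:3])=[O:4])c(F)c1F`. I read the changes off the two sides. Two bonds form, S9-O6 and H6-O3. Two break, O6-H6 and O6-O4. C7-O3 drops to a single bond, and O4-C7 rises to a double bond.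

As drawn, from left to right, this step is an oxidation of a sulfoxide to a sulfone by a peracid. The barrier is computed for the neutral sulfoxide and the neutral peracid in the gas phase, so it gives no rate, and this step alone does not show how a sulfoxide compares with its sulfide.

How high is this saddle point? How far does that number move with the kind of energy? How far with the level? I need a convention now. Unless something else is named, barriers are counted from the separated molecules and given in electronic energy, in the gas phase, at ωB97M-V/def2-TZVP//B3LYP-D3(BJ)/def2-SVP. On that footing the step has a barrier that comes to 22.0 kcal/mol in electronic energy above the separated molecules at ωB97M-V/def2-TZVP//B3LYP-D3(BJ)/def2-SVP in the gas phase.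

I go through the kinds of energy in turn. Zero-point energy comes next, and the step shows a barrier that comes to 21.8 kcal/mol in electronic energy with zero-point energy above the separated molecules at ωB97M-V/def2-TZVP//B3LYP-D3(BJ)/def2-SVP in the gas phase. With enthalpy I get a barrier that comes to 21.9 kcal/mol in enthalpy above the separated molecules at ωB97M-V/def2-TZVP//B3LYP-D3(BJ)/def2-SVP in the gas phase. Free energy is the next kind, and here the calculation has a barrier that comes to 32.5 kcal/mol in free energy (harmonic, 1 atm) above the separated molecules at ωB97M-V/def2-TZVP//B3LYP-D3(BJ)/def2-SVP in the gas phase.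

Grimme's treatment places each vibration's entropy between that of a harmonic oscillator and that of a free rotor, the softer vibrations lying closer to the rotor, while zero-point energy and enthalpy stay harmonic. This treatment gives a barrier that comes to 35.2 kcal/mol in free energy (low modes after Grimme, 1 atm) above the separated molecules at ωB97M-V/def2-TZVP//B3LYP-D3(BJ)/def2-SVP in the gas phase.

I change the standard state next. The harmonic treatment then gives a barrier that comes to 30.6 kcal/mol in free energy (harmonic, 1 M) above the separated molecules at ωB97M-V/def2-TZVP//B3LYP-D3(BJ)/def2-SVP in the gas phase. With Grimme's treatment I have a barrier that comes to 33.3 kcal/mol in free energy (low modes after Grimme, 1 M) above the separated molecules at ωB97M-V/def2-TZVP//B3LYP-D3(BJ)/def2-SVP in the gas phase.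

I go back to electronic energy and turn to the level. Level after level on the same structures (the saddle point and the minima on both sides, from B3LYP-D3(BJ)/def2-SVP), the barrier in electronic energy above the separated molecules in the gas phase reads 10.4 kcal/mol at B3LYP-D3(BJ)/def2-SVP, 11.2 kcal/mol at B3LYP-D3(BJ)/def2-TZVP, 13.5 kcal/mol at PBE0-D3(BJ)/def2-SVP, 14.4 kcal/mol at PBE0-D3(BJ)/def2-TZVP and 22.0 kcal/mol at ωB97M-V/def2-TZVP.

Now I take each one against the level of the geometries. Set against B3LYP-D3(BJ)/def2-SVP, B3LYP-D3(BJ)/def2-TZVP//B3LYP-D3(BJ)/def2-SVP moves the barrier, counted from the separated molecules, by 0.8 kcal/mol: the two values count as about the same; both barriers are in electronic energy in the gas phase. Next, set against B3LYP-D3(BJ)/def2-SVP, PBE0-D3(BJ)/def2-SVP//B3LYP-D3(BJ)/def2-SVP raises the barrier, counted from the separated molecules, by 3.1 kcal/mol; both barriers are in electronic energy in the gas phase. And set against B3LYP-D3(BJ)/def2-SVP, PBE0-D3(BJ)/def2-TZVP//B3LYP-D3(BJ)/def2-SVP raises the barrier, counted from the separated molecules, by 4.0 kcal/mol; both barriers are in electronic energy in the gas phase.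

Where does the step lead? The path ends with a -54.7 kcal/mol reaction energy in electronic energy between the minima at the two ends of the path at B3LYP-D3(BJ)/def2-SVP in the gas phase. It also ends with a -70.9 kcal/mol reaction energy in electronic energy between the minima at the two ends of the path at ωB97M-V/def2-TZVP//B3LYP-D3(BJ)/def2-SVP in the gas phase.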